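`CC(C)[C:1]1=[C:4](c2ccccc2)[O:9][C:10](=[O:6])[C:3]1=[O:5]`

A phenyl group sits on C4 and an isopropyl group on C1, the two ends of the ring's carbon-carbon double bond. The reactant is drawn with a five-membered ring. Beside C1 stands C3, which carries the ketone oxygen O5; O9 links C4 to C10, and C10 carries O6. The reaction as drawn is `CC(C)[C:1]1=[C:4](c2ccccc2)[O:9][C:10](=[O:6])[C:3]1=[O:5]>>CC(C)[C:1]([C:4](c1ccccc1)=[O:9])=[C:3]=[O:5].[C-:10]#[O+:6]`.

The step drawn here, read from left to right, is a loss of carbon monoxide from a furan-2,3-dione to an alpha-oxoketene.

Two bonds break, O9-C10 and C10-C3, and C10 leaves with O6 as carbon monoxide. As drawn, O9-C4 rises to a double bond, C1-C4 drops to a single bond, C3-C1 rises to a double bond and C10-O6 rises to a triple bond.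

The forecaster reasoned that breaking O9-C10 would pay off at once, since the lone pairs of O9 would collapse into a carbonyl at C4. Breaking C10-C3 first was expected to leave C10 bound only to two oxygens, a poorer fragment. The forecaster concluded that O9-C10 would change first and C10-C3 would come second. The barrier should weigh the stretching of a ring bond to a carbonyl against the formation of carbon monoxide and a conjugated ketene. The transition state should sit at the midpoint of the path, with O9-C10 largely broken and C10-C3 only starting to lengthen. A flat stretch would then come before C10-C3 lets go, so the path should run in two stages.

Now to the path. The level is B3LYP-D3(BJ)/def2-SVP in the gas phase and the energies are given in electronic energy, unless something else is named; a barrier is counted from the minimum at the reactant end of the path. Bond orders are Wiberg bond orders in the IAO basis and charges are IAO charges. At C10, 2% into the stretch of the path in which the bonds change, the electronic energy at B3LYP-D3(BJ)/def2-SVP in the gas phase stands at 7.6 kcal/mol above the minimum at the reactant end of the path; O9-C10 is 1.46 Å long (bond order 0.90), C10-C3 is 1.64 Å long (0.83).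

Where does the transition state lie? The transition state lies at 51% of the stretch of the path in which the bonds change. The blind forecast that the transition state would be central does not hold: judged by how far the bond changes have come, the transition state is late.

How high is it? The computed path shows a barrier in electronic energy above the minimum at the reactant end of the path at B3LYP-D3(BJ)/def2-SVP in the gas phase that comes to 34.5 kcal/mol. Beside it stands a barrier in electronic energy above the minimum at the reactant end of the path at ωB97M-V/def2-TZVP//B3LYP-D3(BJ)/def2-SVP in the gas phase that comes to 32.9 kcal/mol. The blind forecast of 31.0 kcal/mol for the barrier in electronic energy above the minimum at the reactant end of the path at B3LYP-D3(BJ)/def2-SVP in the gas phase lies 3.5 kcal/mol under the calculated value.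

Do O9-C10 and C10-C3 change together, or one after the other? O9-C10 is half changed at 26% of the stretch of the path in which the bonds change, and C10-C3 is half changed at 42% of that stretch. Concerning the sequence, the blind forecast that O9-C10 would change before C10-C3 along the path holds: along the path C10-C3 lags behind O9-C10. As to the shape of the path, the forecast that the path would run in two stages does not hold: the path runs in one stage.

Back at O9-C10 and C10-C3, 75% into the stretch of the path in which the bonds change, the electronic energy at B3LYP-D3(BJ)/def2-SVP in the gas phase stands at 32.7 kcal/mol above the minimum at the reactant end of the path; O9-C10 is 2.33 Å long (bond order 0.11), C10-C3 is 2.43 Å long (0.12). At 75% of that stretch the path is not yet at its end: the energy there lies 8.2 kcal/mol above the minimum at the product end of the path. The calculation gives a reaction energy of 24.5 kcal/mol in electronic energy between the minima at the two ends of the path at B3LYP-D3(BJ)/def2-SVP in the gas phase. With the geometries unchanged, a better level, ωB97M-V/def2-TZVP, gives this step a reaction energy of +16.8 kcal/mol.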